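Let us write the step on the board: `[O:8]([C@H:2]1[C@@H:3](O[C@H]([C@@H]1O)CCN/C(=N/C(N)=N/[H])N)CO)[C:1](=[O:7])C>>[O:8]=[C:1]([OH:7])C.OC[C:3]1=[CH:2][C@H]([C@H](CCN/C(=N/C(=N/[H])N)N)O1)O`. The forecaster thought of the stereo descriptors and inferred that H3 and the acetate oxygen should lie on one face of the ring. It reasoned that the syn arrangement should be available without any ring inversion. The drawing shows a loss of acetic acid from an acetate.

We can read the rest off the drawing. The ring has five atoms, one of them oxygen. O8 joins C2 to the acetyl carbon C1, and O7 is the carbonyl oxygen on C1. C3 carries H3, the hydroxymethyl group and the ring oxygen. Across the arrow O7-H3 forms, O8-C2 breaks and C3-H3 breaks. In the product C2-C3 becomes a double bond, C1-O8 rises to a double bond and C1-O7 turns into a single bond.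

Now we follow the forecaster's thinking on the energy. The forecaster expected the carbon-oxygen bond at C2 to stretch ahead of hydrogen transfer. It reasoned that C2 should carry partial positive charge and that the leaving acetate should carry partial negative charge. The forecaster thought a secondary carbon should help. It argued that the electron-withdrawing neighbours of C2 should disfavour cationic character there. The forecaster assumed that the ring oxygen on C3 should stabilise the developing enol ether double bond and make H3 somewhat easier to remove. It concluded that these influences should roughly cancel. It thought the reactant might also gain from internal weak contacts partly lost at the transition state, and it judged a barrier from all this. For the geometry, the forecaster reasoned that a destabilised cationic centre should make the step somewhat less asynchronous than for a simple secondary ester. It expected a stretched O8-C2 bond and an elongated C3-H3 bond, and it judged a length for each.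

Now we turn to the calculation. A neural network potential named OrbMol v2 produced the geometries and energies. The potential was fitted to ωB97M-V with def2-TZVPD. A small network taught on like steps at the potential's target DFT level adjusted the electronic energies and left the geometries unchanged. For the energies, the zero is the minimum at the start of the path, with gas-phase electronic energy. The climb comes out as an activation barrier of 56.7 kcal/mol. The blind guess of 48.0 kcal/mol for the barrier lies 8.7 kcal/mol under the calculated value. The step also carries an 8.5 kcal/mol reaction energy from one end of the path to the other, the products lying together as one complex. The barrier belongs to a single starting conformer.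

Let us go on to the bonds. Here Wiberg bond orders stem from GFN2-xTB. The saddle point shows a bond order of 0.37 for O7-H3 at the saddle point, a bond order of 0.25 for O8-C2 and a bond order of 0.44 for C3-H3. Around the acetyl carbon we find a bond order of 1.41 for C1-O7 and a bond order of 1.47 for C1-O8. The ring bond has a bond order of 1.36 for C2-C3.

We write the lengths beside them, taking the bond to the acetate oxygen on C2. The reactant has O8-C2 at 1.45 Å in the path's first minimum, and the saddle point has O8-C2 at 2.08 Å at the transition state. The forecast of 2.05 Å for O8-C2 is 0.03 Å shorter than the calculated value.

The carbonyl oxygen comes next. The saddle point has O7-H3 at 1.31 Å at the transition state, and the product has O7-H3 at 0.98 Å at the path's end.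

That leaves the hydrogen on C3. The reactant has a C3-H3 distance of 1.09 Å at the path's reactant end, and the saddle point has C3-H3 of length 1.31 Å at the transition state. The guess of 1.32 Å for C3-H3 is 0.01 Å longer than the calculated value. Zero-point energy is left out of the electronic energies, and a hydrogen moves in this step. The drawing leaves out a hydrogen bond from a hydrogen on nitrogen to O8, present at all three points.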